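The bonds to be made and broken are named by the atom labels of the step as drawn: `C/[N:7]=[C:2](\c1cccc([N+](=O)[O-])c1)[N:6]=[N+:9]=[N-:8]>>C[n:7]1[c:2](-c2cccc([N+](=O)[O-])c2)[n:6][n:9][n:8]1`. The step drawn here, read from left to right, is an azide-tetrazole ring closure. One bond is made, N7-N8, and no bond between labelled atoms is broken.

On the left stands an open-chain imidoyl azide. Its carbon C2 has three partners: N7 through a double bond, N6 through a single bond, and a phenyl ring that bears a nitro group meta to C2. N7 carries a methyl group and, in this drawing, has no bond to any atom of the azide group. That group is the chain N6, N9, N8, drawn with two double bonds, a formal positive charge on N9 and a formal negative charge on N8. N8 is its terminal atom, bonded to N9 alone.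

On the right stands a tetrazole, with a five-membered ring of four nitrogens and one carbon. The new bond N7-N8 joins the methyl-bearing nitrogen to the terminal atom of the former azide group and closes the ring. N7 now has three partners, the methyl group, C2 and N8, and the formal charges on N9 and N8 are gone. In a Kekulé drawing of the ring, N7-C2 and N6-N9 drop to single bonds and C2-N6 rises to a double bond. The methyl group on N7 and the nitrophenyl group on C2 stand on neighbouring ring atoms.

Both levels are run on one set of geometries, from B3LYP-D3(BJ)/def2-SVP; each reaction energy is taken between the reactant and the product, each at its lowest located minimum; the comparison is of electronic energies in the gas phase. This step's reaction energy is -18.1 kcal/mol at B3LYP-D3(BJ)/def2-SVP and -23.1 kcal/mol at ωB97M-V/def2-TZVP; the shift is -5.0 kcal/mol. For this class (401 counted steps), the shift has a median of -5.7 kcal/mol, eight of ten from -6.2 kcal/mol to -5.1 kcal/mol; this step is among those counted and lies over that span. With a further step of this class in hand, its reaction energy at B3LYP-D3(BJ)/def2-SVP less 5.7 kcal/mol stands for the one at ωB97M-V/def2-TZVP, give or take 0.6 kcal/mol (how far that span reaches from its median); the margin is on the shift between the two levels alone, not on how accurate either level is. Worked on this step, -18.1 kcal/mol less 5.7 kcal/mol makes -23.8 kcal/mol; the value computed at ωB97M-V/def2-TZVP is -23.1 kcal/mol; the two values lie 0.7 kcal/mol apart, outside the margin.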